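On seeing `CCOC(c1[c:7](=[O:6])[nH:3]c(-c2cc(Cl)ccc2OCC)nc1)=O.C[OH:9]>>c1([n:3][c:7]([OH:6])c(C(OCC)=O)cn1)-c1cc(Cl)ccc1OCC.C[OH:9]`, the forecaster reasoned that the methanol should bridge N3 and O6 across the amide unit. In kind, the step is a proton shift from a nitrogen to the oxygen of the carbonyl group beside it, with methanol carrying the proton. The forecaster had the structures, the bonds that change, the method and the questions, and no number.

How many events would such a bridge involve? The forecaster expected the methanol to take H3 from N3 and give up H9 to O6 in one asynchronous event. It expected no ion pair to survive in the gas phase.

What should the barrier depend on? The forecaster argued that the bridge should bring the barrier down. It expected a price too, since two bonds to hydrogen would be stretched at once. It also expected charge separation to develop with nothing to stabilise it in the gas phase. The forecaster thought that two good contacts between the partners in the reactants would be partly given up. What would the ester group do? The forecaster reasoned that it should make the nitrogen proton more acidic and O6 slightly less basic. The forecaster concluded with one figure for the barrier.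

What would the transition state look like? The forecaster expected both protons to sit close to the middle of their spans. It reasoned that H9 would move between two oxygens and that the bond forming to O6 would be a strong one. It thought that N3-H3 would be the more acidic bond and that the transfer of H3 would be well advanced. The forecaster guessed one length for O6-H9 and one for H3-O9.

What has to be known now is how high the barrier stands. The origin of both geometries and energies is a neural network potential named OrbMol v2. The potential imitates ωB97M-V/def2-TZVPD. Electronic energies were corrected by a small network taught on like steps at the potential's target DFT level. For the energies, gas-phase electronic energy is meant, counted from the complex of the two partners. For this step the calculation arrives at an activation barrier of 15.7 kcal/mol. The blind guess of 13.0 kcal/mol for the barrier came out 2.7 kcal/mol too low. A single arrangement and conformer of the partners was followed, and a lower one may exist.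

And how do the two sides of the step compare? The balance of the step is an energy change of 2.5 kcal/mol from one end of the path to the other, where the products stay together as one complex.

Which lengths should be asked for? N3-H3 and H9-O9 are the bonds that break. The reactant side shows an N3-H3 distance of 1.02 Å at the path's reactant end and H9-O9 measuring 0.98 Å in the path's first minimum. The saddle point shows an N3-H3 distance of 1.27 Å at the saddle point and H9-O9 measuring 1.19 Å in the transition structure.

Bond orders are Wiberg's, taken from GFN2-xTB. What do they say for the bonds that break? The transition state carries a bond order of 0.43 for N3-H3 at the saddle point and a bond order of 0.45 for H9-O9. And for the bonds that form? The same structure carries a bond order of 0.38 for O6-H9 and a bond order of 0.43 for H3-O9. The carbon-oxygen bond stands at a bond order of 1.40 for C7-O6.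

What remains is the lengths of the bonds that form. The products have O6-H9 measuring 0.99 Å at the path's end and H3-O9 measuring 0.98 Å at the product end of the path. The transition state has O6-H9 at 1.24 Å. The guess of 1.17 Å for O6-H9 turned out 0.07 Å too short. For the bond to O9, the same structure has H3-O9 measuring 1.23 Å in the transition structure. The guess of 1.22 Å for H3-O9 ended up 0.01 Å too short. Zero-point energy is missing from the electronic energies, while a hydrogen moves in this step. Not drawn is a hydrogen bond at the start and at the end, from H3 to a bridging oxygen.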